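Which bonds have to be made and broken in `[CH2:3]=[CH:1][O-:10].CC(C)/[CH:6]=[CH:7]/[C:8](C)=[O:9]>>CC(C)[C@H:6]([CH2:3][CH:1]=[O:10])/[CH:7]=[C:8](\C)[O-:9]`? C3-C6 forms. No bond breaks as drawn. C3 is the methylene end of the two-carbon anion whose formal charge stands on O10. C6 is the alkene carbon that bears the isopropyl group, and C7 beside it is attached to the ketone carbon C8. The drawing also shifts other bonds. C1-O10 rises to a double bond and C3-C1 drops to a single bond. C6-C7 drops to a single bond, C7-C8 rises to a double bond and C8-O9 drops to a single bond. The formal negative charge stands on O10 on the left of the drawing and on O9 on the right.

The step drawn here, read from left to right, is a Michael addition of an enolate or phenolate through carbon.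

A sceptic asks what has to be pinned down before one number is quoted for this saddle point. How high does it lie? How does that answer depend on where the count begins, and on the method?

A height needs its terms: barriers are counted from the separated molecules; unless something else is named they are given in electronic energy, in a conductor-like polarizable continuum model of dimethyl sulfoxide, at ωB97M-V/def2-TZVP//B3LYP-D3(BJ)/ma-def2-SVP (with p functions on hydrogen); the geometries were optimised in that medium too. For this saddle point the calculation gives a barrier in electronic energy above the separated molecules at ωB97M-V/def2-TZVP//B3LYP-D3(BJ)/ma-def2-SVP (with p functions on hydrogen) in a conductor-like polarizable continuum model of dimethyl sulfoxide that comes to 9.2 kcal/mol.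

Yet the two molecules form a complex at the reactant end of the path, and that minimum is a starting point of its own. The same saddle point now carries a barrier in electronic energy above the complex of the two partners at ωB97M-V/def2-TZVP//B3LYP-D3(BJ)/ma-def2-SVP (with p functions on hydrogen) in a conductor-like polarizable continuum model of dimethyl sulfoxide that comes to 12.5 kcal/mol. How far apart do the two starting points lie? Counted from the complex of the two partners the barrier in electronic energy at B3LYP-D3(BJ)/ma-def2-SVP (with p functions on hydrogen) in a conductor-like polarizable continuum model of dimethyl sulfoxide is 2.6 kcal/mol higher than counted from the separated molecules. One caution: in a basis of this size each partner borrows the other's basis functions once the two are close, which lowers the complex and the transition state by a few kcal/mol against the separated molecules (basis-set superposition).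

What remains open is the method. The structures stay put now, and only the evaluation of their energies changes. What does each method give for the climb from the separated molecules? On the geometries optimised at B3LYP-D3(BJ)/ma-def2-SVP (with p functions on hydrogen), the saddle point's and those of the minima on both sides, the barrier in electronic energy above the separated molecules in a conductor-like polarizable continuum model of dimethyl sulfoxide comes to 4.2 kcal/mol at B3LYP-D3(BJ)/ma-def2-SVP (with p functions on hydrogen), 5.4 kcal/mol at B3LYP-D3(BJ)/def2-TZVP, 9.1 kcal/mol at ωB97X-D/def2-TZVP and 9.2 kcal/mol at ωB97M-V/def2-TZVP.

Where does the path lead? The step ends with a reaction energy in electronic energy between the minima at the two ends of the path at B3LYP-D3(BJ)/ma-def2-SVP (with p functions on hydrogen) in a conductor-like polarizable continuum model of dimethyl sulfoxide that comes to -8.1 kcal/mol. The path closes with a reaction energy in electronic energy between the minima at the two ends of the path at ωB97M-V/def2-TZVP//B3LYP-D3(BJ)/ma-def2-SVP (with p functions on hydrogen) in a conductor-like polarizable continuum model of dimethyl sulfoxide that comes to -9.6 kcal/mol.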